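Start with what sits on the reacting atoms. In `CC(=O)[CH:3]=[N+:7]=[N-:2]` the acetyl group and one hydrogen sit on C3, the diazo carbon, which is joined to N7, and N7 is joined to the terminal N2. In `C[C:4](CO)=[CH2:9]` the alkene has two very different ends: C4 carries a methyl group and a hydroxymethyl group, while C9 is a bare methylene end. In every path two bonds form, C3-N7 drops to a single bond, and C4-C9 drops to a single bond. The product is a five-membered ring with a nitrogen-nitrogen double bond in it.

The fork lies in which end meets which. Paths 1 and 2 form C3-C9 and N2-C4, with N2 landing on the carbon that bears both groups. Paths 3 and 4 form C3-C4 and N2-C9, which joins the acetyl-bearing carbon directly to the carbon with the methyl and hydroxymethyl groups. Path 4 leads to `CC(=O)[C@H:3]1[N:7]=[N:2][CH2:9][C@@:4]1(C)CO`, path 1 to `CC(=O)[C@@H:3]1[CH2:9][C@@:4](C)(CO)[N:2]=[N:7]1`, path 2 to `CC(=O)[C@@H:3]1[CH2:9][C@:4](C)(CO)[N:2]=[N:7]1` and path 3 to `CC(=O)[C@@H:3]1[N:7]=[N:2][CH2:9][C@@:4]1(C)CO`. As drawn, the products of paths 3 and 4 differ at C3 alone, and those of paths 1 and 2 at C4 alone.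

From the structures one would expect the choice of ends to count for more than the choice of configuration. The forecaster reasoned that C3 would prefer the methylene end, with its larger orbital coefficient. The forecaster argued that bonding C3 to C4 would be the poorer electronic match and would set two heavily substituted carbons side by side. The forecaster expected that paths 3 and 4 would lie well above paths 1 and 2. The forecaster mistakenly inferred that paths 1 and 3 would hold the hydroxymethyl group on the acetyl side of the ring, with the methyl group there in paths 2 and 4; the drawn products show the reverse. The forecaster expected that the hydroxyl group would reach the carbonyl oxygen at the transition state. From that misreading of the drawings, the forecaster judged that this contact would put path 1 below path 2 and path 3 below path 4.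

Unless something else is named, an energy here is an electronic energy at ωB97M-V/def2-TZVP on geometries from B3LYP-D3(BJ)/def2-SVP in the gas phase, and a barrier is counted from the separated molecules. The blind forecast that the barriers would rise in the order path 1, path 2, path 3 and path 4 stays open: the calculation does not settle it: in rising order of the barrier in electronic energy above the separated molecules at ωB97M-V/def2-TZVP//B3LYP-D3(BJ)/def2-SVP in the gas phase: path 1, 19.2 kcal/mol, and path 2, 19.2 kcal/mol, and path 4, 19.6 kcal/mol, and path 3, 19.7 kcal/mol, about the same.

The new bonds are the place to look next. Bond orders are Wiberg bond orders in the IAO basis and charges are IAO charges, at B3LYP-D3(BJ)/def2-SVP. The transition state is early in all four paths.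

Path 4 is the place to begin. C3-C4 has covered 35% of the way to its product bond order at the transition state of path 4, and N2-C9 has covered 39% of the way to its product bond order. At the transition state of path 4, N2-C9 and C3-C4 are about equally far along.

Path 1 pairs the ends the other way. C3-C9 has covered 37% of the way to its product bond order at the transition state of path 1, and N2-C4 has covered 33% of the way to its product bond order. At the transition state of path 1, C3-C9 and N2-C4 are about equally far along.

Path 2 forms the same two bonds as path 1. C3-C9 has covered 36% of the way to its product bond order at the transition state of path 2, and N2-C4 has covered 31% of the way to its product bond order. C3-C9 and N2-C4 are about equally far along at the transition state of path 2.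

Path 3 forms the same two bonds as path 4. C3-C4 has covered 34% of the way to its product bond order at the transition state of path 3, and N2-C9 has covered 39% of the way to its product bond order. At the transition state of path 3, N2-C9 and C3-C4 are about equally far along.

With the four transition states in view, the barriers can be set side by side. Paths 1 and 2 share their new bonds, and the barrier in electronic energy above the separated molecules at ωB97M-V/def2-TZVP//B3LYP-D3(BJ)/def2-SVP in the gas phase of path 1 and that of path 2 lie 0.0 kcal/mol apart, which counts as about the same. Path 1 and path 2 lie too close to name a winner. Path 1 can also be set beside the pair with the other bonds. The barrier in electronic energy above the separated molecules at ωB97M-V/def2-TZVP//B3LYP-D3(BJ)/def2-SVP in the gas phase of path 1 and that of path 4 lie 0.4 kcal/mol apart, which counts as about the same, and the barrier in electronic energy above the separated molecules at ωB97M-V/def2-TZVP//B3LYP-D3(BJ)/def2-SVP in the gas phase of path 1 and that of path 3 lie 0.5 kcal/mol apart, which counts as about the same. The series as a whole shows a range of 0.5 kcal/mol between the lowest and the highest value of the barrier in electronic energy above the separated molecules at ωB97M-V/def2-TZVP//B3LYP-D3(BJ)/def2-SVP in the gas phase in the series.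

Charge comes next, as a way of setting the transition states apart. In rising order of the charge on C3 at the transition state: path 3, -0.19 e, and path 4, -0.19 e, about the same; path 1, -0.16 e, and path 2, -0.16 e, about the same. In rising order of the charge on N2 at the transition state: path 2, -0.12 e; path 1, -0.09 e; path 3, -0.06 e, and path 4, -0.06 e, about the same.

The alkene carbons need a look of their own. The calculation gives path 4 a charge of -0.31 e on C9 at the transition state of path 4 and a charge of 0.03 e on C4. Path 1 shows a charge of -0.30 e on C9 at the transition state of path 1 and a charge of -0.01 e on C4. Path 2 has a charge of -0.29 e on C9 at the transition state of path 2 and a charge of -0.01 e on C4. Path 3 has a charge of -0.30 e on C9 at the transition state of path 3 and a charge of 0.01 e on C4.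

Now the rings as formed. In rising order of the reaction energy in electronic energy between the separate, relaxed molecules of the two sides at ωB97M-V/def2-TZVP//B3LYP-D3(BJ)/def2-SVP in the gas phase: path 1, -36.6 kcal/mol; path 2, -35.5 kcal/mol; path 3, -33.7 kcal/mol; path 4, -32.4 kcal/mol.

A second set of barriers remains. Path 4 has a barrier on path 4 of 13.1 kcal/mol in electronic energy above the separated molecules at B3LYP-D3(BJ)/def2-SVP in the gas phase. Path 1 shows a barrier on path 1 of 15.5 kcal/mol in electronic energy above the separated molecules at B3LYP-D3(BJ)/def2-SVP in the gas phase. Path 2 comes to a barrier on path 2 of 13.7 kcal/mol in electronic energy above the separated molecules at B3LYP-D3(BJ)/def2-SVP in the gas phase. Path 3 has a barrier on path 3 of 12.9 kcal/mol in electronic energy above the separated molecules at B3LYP-D3(BJ)/def2-SVP in the gas phase.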